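`C[N-:2][N+:5]#[C:9]C(F)(F)F.CC(=O)[C:6]#[CH:7]`

Look at the ring before anything else: at the transition state the reacting atoms N2, N5, C9, C7 and C6 form a ring of five atoms. Three of them come from one molecule and two from the other. The three-atom partner is `C[N-:2][N+:5]#[C:9]C(F)(F)F`. In it N2 bears a methyl group and a formal negative charge, N5 bears a formal positive charge, and C9 bears the trifluoromethyl group. The two-atom partner is `CC(=O)[C:6]#[CH:7]`, an alkyne in which C6 carries the acetyl group and C7 carries a hydrogen. The product is `CC(=O)[c:6]1[n:2](C)[n:5][c:9](C(F)(F)F)[cH:7]1`, a five-membered ring with two neighbouring nitrogen atoms.

What has to happen to the bonds? Two new bonds are needed, and you can read them straight from the labels. C9-C7 forms, joining the carbon with the trifluoromethyl group to the hydrogen-bearing end of the alkyne. N2-C6 forms, joining the methylated nitrogen to the carbon with the acetyl group. Within the two partners the triple bonds as drawn, one from N5 to C9 and one from C6 to C7, have to give up bonding so that the new ring can close.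

That leaves you with three questions. Do the two new bonds change one after the other, and if so, which one goes ahead? Where on the path does the transition state lie? How high is the barrier?

Two conventions are needed before you walk along the path. On bonding, bond orders are Wiberg bond orders in the IAO basis. On energy, energies are given in electronic energy at B3LYP-D3(BJ)/def2-SVP in the gas phase, unless something else is named, and a barrier is counted from the complex of the two partners.

Start at the reactant end and keep your eyes on the two gaps, from C9 to C7 and from N2 to C6. How wide are they, and what does the energy say there? In the calculation, 2% into the stretch of the path in which the bonds change, the electronic energy at B3LYP-D3(BJ)/def2-SVP in the gas phase stands at 3.6 kcal/mol above the complex of the two partners; C9-C7 is 2.47 Å long (bond order 0.12), N2-C6 is 2.80 Å long (0.05).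

Where is the top of the path? The calculation finds that the transition state lies at 15% of the stretch of the path in which the bonds change. And how high is it? The path's own saddle point corresponds to a barrier of 4.6 kcal/mol in electronic energy above the complex of the two partners at B3LYP-D3(BJ)/def2-SVP in the gas phase. A second level, applied to the same geometries, yields a barrier of 8.2 kcal/mol in electronic energy above the complex of the two partners at ωB97M-V/def2-TZVP//B3LYP-D3(BJ)/def2-SVP in the gas phase.

Now to the question of sequence. You have two bonds to close and one ring to make. As for their order, along the path C9-C7 changes before N2-C6.

Finally, go to the product end and look at the same two contacts once again, now as edges of the new ring, and at the energy beside them. Near the end of the computed path, 98% into the stretch of the path in which the bonds change, the electronic energy at B3LYP-D3(BJ)/def2-SVP in the gas phase stands at 87.8 kcal/mol below the complex of the two partners; C9-C7 is 1.44 Å long (bond order 1.26), N2-C6 is 1.44 Å long (1.17).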